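`CO[C:4]1=[N:8][C@@H:6](c2ccc(C#N)cc2)[CH2:5]1>>CO[C:4](/[N:8]=[CH:6]/c1ccc(C#N)cc1)=[CH2:5]`

`CO[C:4]1=[N:8][C@H:6](C2OCCO2)[CH2:5]1>>CO[C:4](/[N:8]=[CH:6]/C1OCCO1)=[CH2:5]`

Read from left to right, both reactions drawn here are of one class: each is a four-electron ring opening of a 1-azetine.

The same core stands in the 4-cyanophenyl member and the 1,3-dioxolan-2-yl member: a four-membered ring of three carbon atoms and one nitrogen atom, with a methoxy group on the carbon of the ring's carbon-nitrogen double bond. Around the ring, C4 carries the methoxy group and is double-bonded to N8, N8 is singly bonded to C6, C6 is singly bonded to C5, and C5, a methylene carbon, closes the ring to C4. In both reactions C5-C6 breaks, and no bond forms between atoms that were unconnected. C4-N8 drops to a single bond, C5-C4 rises to a double bond, and N8-C6 rises to a double bond. The one group that is changed stands directly on C6, an end of the breaking bond, beside one hydrogen. The 4-cyanophenyl group is a benzene ring with a cyano group opposite its point of attachment. The 1,3-dioxolan-2-yl group is a saturated five-membered ring with two oxygen atoms, attached through the carbon between them. Each product is an open chain: C5 is a methylene end, C4 keeps the methoxy group, and C6 keeps its hydrogen and the changed group.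

No lower barrier is named where the two lie within 1.0 kcal/mol; the geometries come from B3LYP-D3(BJ)/def2-SVP for both kinds of energy, the harmonic frequencies from the same level; either member's barrier starts from the reactant at its lowest located minimum; the barriers are told at B3LYP-D3(BJ)/def2-SVP, in the gas phase, all of them; a free energy here means 298.15 K and an ideal gas at 1 atm for every molecule. For the 4-cyanophenyl member the barrier in electronic energy is 29.3 kcal/mol, for the 1,3-dioxolan-2-yl member it is 38.1 kcal/mol; the gap is 8.8 kcal/mol, and the lower barrier is the 4-cyanophenyl member's. The 4-cyanophenyl member's barrier stands at 27.9 kcal/mol and the 1,3-dioxolan-2-yl member's at 35.6 kcal/mol in free energy; between the two lies a gap of 7.7 kcal/mol, the 4-cyanophenyl member being the lower. Between electronic energy and free energy the two barriers move by -1.4 kcal/mol (the 4-cyanophenyl member) and -2.5 kcal/mol (the 1,3-dioxolan-2-yl member); the gap, the 1,3-dioxolan-2-yl member's barrier less the 4-cyanophenyl member's, goes from +8.8 kcal/mol to +7.7 kcal/mol: a move of 1.1 kcal/mol. Taking the counted pairs of the class together, 399 pairs of 336 reactions, a barrier's move has a median size of 1.6 kcal/mol, a gap's move one of 0.3 kcal/mol, and eight of ten gaps move by no more than 0.7 kcal/mol; among the 266 pairs with a called gap in electronic energy the order is the same in free energy for 251, the other way round for none and too close to call for 15; this pair is one of those counted. Turning to a further pair of the class, the gap in free energy is estimated as the gap in electronic energy, plus or minus 0.7 kcal/mol in eight cases of ten; a barrier by itself moves by 1.6 kcal/mol in the median, at least twice as far as a gap (0.3 kcal/mol); how true the harmonic treatment is lies outside these numbers. With 1.1 kcal/mol, the move of this pair's gap lies beyond the 0.7 kcal/mol that eight of ten keep; the 4-cyanophenyl member has the lower barrier in electronic energy and in free energy alike: the order holds.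

How often such an estimate holds was counted on some computed cases of the class; for further cases it may hold less often.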